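`C[N:4]1[C:6](=[O:1])[C:7](=O)[CH:3]=[C:5]1C1OCCO1`

Two bonds have to break, N4-C6 and C6-C7, and none between fresh partners has to be made: `C[N:4]1[C:6](=[O:1])[C:7](=O)[CH:3]=[C:5]1C1OCCO1>>C/[N:4]=[C:5](\C1OCCO1)[CH:3]=[C:7]=O.[C-:6]#[O+:1]`. As drawn, from left to right, this step is a loss of carbon monoxide from a pyrrole-2,3-dione to an imidoylketene.

The reactant `C[N:4]1[C:6](=[O:1])[C:7](=O)[CH:3]=[C:5]1C1OCCO1` is a five-membered ring of N4, C6, C7, C3 and C5. N4 carries a methyl group. C5 carries a dioxolane ring, built from two oxygens and three carbons and joined through the carbon between its oxygens. C6 and C7 are neighbouring carbonyl carbons of the ring, with O1 on C6. C3 carries one hydrogen and is joined to C5 by the one carbon-carbon double bond of the ring. The product side holds two molecules. The first, `C/[N:4]=[C:5](/[CH:3]=[C:7]=O)C1OCCO1`, is an open chain that runs from the methyl group through N4, C5 and C3 to C7. In it, N4-C5 rises to a double bond, C3-C5 drops to a single bond, and C7-C3 rises to a double bond. C7 ends the chain, bound to C3 and to its own oxygen. The second, `[C-:6]#[O+:1]`, is carbon monoxide, made of C6 and O1, with a formal minus charge on C6 and a formal plus charge on O1. C6-O1 rises to a triple bond.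

By reaction energy is meant the difference between the separate, relaxed molecules of the two sides; electronic energies in the gas phase are used throughout; one set of geometries, optimised at B3LYP-D3(BJ)/def2-SVP, serves both levels. This step's reaction energy reads 35.4 kcal/mol at B3LYP/def2-SVP and 38.4 kcal/mol at B3LYP-D3(BJ)/def2-SVP; the shift is +3.0 kcal/mol. For this class (226 counted steps), the median shift is +3.9 kcal/mol and eight of ten fall between +3.4 kcal/mol and +4.2 kcal/mol; among those counted, this step lies under that span. Given a further step of the class, add 3.9 kcal/mol to the value at B3LYP/def2-SVP, and the result estimates its reaction energy at B3LYP-D3(BJ)/def2-SVP, with a margin of 0.5 kcal/mol (how far the span above reaches from its median); that margin is on the change of level alone. Worked on this step, 35.4 kcal/mol plus 3.9 kcal/mol makes 39.3 kcal/mol, where B3LYP-D3(BJ)/def2-SVP gives 38.4 kcal/mol, 0.9 kcal/mol away, outside the margin. With the geometries unchanged, a better level, ωB97M-V/def2-TZVP, gives this step a reaction energy of +29.5 kcal/mol.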